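`Clc1ccccc1[N:2]=[N+:9]=[N-:5].O=C1OC[CH:1]=[CH:6]1`

Both azides carry their varied group on N2: a 2-chlorophenyl group in `Clc1ccccc1[N:2]=[N+:9]=[N-:5]` and a vinyl group in `C=C[N:2]=[N+:9]=[N-:5]`. The chlorine stands on the ring carbon next to the one bonded to N2. The partner in both reactions is `O=C1OC[CH:1]=[CH:6]1`, in which C1 carries the ring methylene, C6 carries the carbonyl group, and a double bond joins C1 and C6. The reaction of the 2-chlorophenyl member is drawn as `Clc1ccccc1[N:2]=[N+:9]=[N-:5].O=C1OC[CH:1]=[CH:6]1>>O=C1OC[C@H:1]2[N:2](c3ccccc3Cl)[N:9]=[N:5][C@@H:6]12`, and that of the vinyl member as `C=C[N:2]=[N+:9]=[N-:5].O=C1OC[CH:1]=[CH:6]1>>C=C[N:2]1[N:9]=[N:5][C@@H:6]2C(=O)OC[C@H:1]12`. Two bonds form, N2-C1 and N5-C6, and a new ring closes through N9. In the same step C1-C6 drops to a single bond, and N2-N9 drops to a single bond. The varied group sits directly on an atom that gains a bond; everything else in the two reactions is alike.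

The forecaster reasoned that the reaction would be governed by how readily the azide would donate from its highest occupied orbital. It reasoned that the vinyl group would raise that orbital and would leave N2 open to the approaching partner. The forecaster expected the chlorine to pull the same orbital down and to twist the aryl ring out of the azide plane. It also expected the chlorine to press on the approaching partner at the transition state. Both effects should push the barrier of the aryl member up. The forecaster concluded that the vinyl member would have the lower barrier, and it guessed the size of the gap as well.

For the numbers that come next, energies are given in electronic energy at ωB97M-V/def2-TZVP//B3LYP-D3(BJ)/def2-SVP in the gas phase and a barrier is counted from the separated molecules, unless something else is named. The blind forecast that the vinyl member would have the lower barrier does not hold: the barrier in electronic energy above the separated molecules at ωB97M-V/def2-TZVP//B3LYP-D3(BJ)/def2-SVP in the gas phase for the vinyl member, 20.1 kcal/mol, is higher than that for the 2-chlorophenyl member, 16.6 kcal/mol. Turning to the size of the gap, the blind forecast of 2.0 kcal/mol for the gap by which the vinyl member would lie below the other, both barriers taken in electronic energy above the separated molecules at ωB97M-V/def2-TZVP//B3LYP-D3(BJ)/def2-SVP in the gas phase, came out 5.5 kcal/mol too large. The calculation finds that the barrier in electronic energy above the separated molecules at ωB97M-V/def2-TZVP//B3LYP-D3(BJ)/def2-SVP in the gas phase of the 2-chlorophenyl member lies 3.5 kcal/mol below that of the vinyl member.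

For the transition states, charges are IAO charges and bond orders are Wiberg bond orders in the IAO basis, at B3LYP-D3(BJ)/def2-SVP. At the transition state the reacting atoms N2, N9, N5, C6 and C1 form a ring of five atoms in each member. N2-C1 is the bond at the atom that carries the varied group, and N5-C6 closes at the other end of the azide. How far has each of them come? At the transition state of the 2-chlorophenyl member, N2-C1 and N5-C6 are about equally far along, and N2-C1 and N5-C6 are about equally far along at the transition state of the vinyl member. Across the pair, the two members are about the same in the share of its change in bond order that N2-C1 has made, the share of its change in bond order that N5-C6 has made, the charge on N2, the charge on N5, the charge on C1 and the charge on C6, all at the transition state. As for the place of the saddle point on the path, the transition state is early in both members.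

The step ends in the ring products `O=C1OC[C@@H]2[C@H]1N=NN2c1ccccc1Cl` and `C=CN1N=N[C@@H]2C(=O)OC[C@@H]21`, and the reaction energy in electronic energy between the separate, relaxed molecules of the two sides at ωB97M-V/def2-TZVP//B3LYP-D3(BJ)/def2-SVP in the gas phase for the vinyl member, -26.9 kcal/mol, and that for the 2-chlorophenyl member, -26.1 kcal/mol, are about the same. Last of all, the barrier in electronic energy above the separated molecules at B3LYP-D3(BJ)/def2-SVP in the gas phase for the vinyl member, 14.2 kcal/mol, is higher than that for the 2-chlorophenyl member, 11.9 kcal/mol.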